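I look at the drawing first: `C[Si](C)(C)/[CH:5]=[CH:6]/[CH:1]=[CH2:8].N#C[C:4]#[CH:2]>>C[Si](C)(C)[C@H:5]1[CH:6]=[CH:1][CH2:8][C:4](C#N)=[CH:2]1`. C5 carries the trimethylsilyl group. C8 is the methylene end of the same chain. C4 carries the cyano group. C2 carries a hydrogen.

The step drawn here, read from left to right, is a Diels-Alder reaction with an alkyne as the dienophile.

Two bonds form, C8-C4 and C5-C2, and a ring of six atoms closes. C1-C6 rises to a double bond. C8-C1 and C6-C5 each drop to a single bond. C4-C2 drops from a triple to a double bond.

Next I take up what a forecaster reasoned from these structures. The forecaster reasoned that the cyano group makes the alkyne a good acceptor. It thought the silyl group a mild donor that raises the reactivity of the diene. The forecaster argued that the triple bond must bend, and that the cyano activation should compensate. It concluded that the barrier would be that of an activated addition. The forecaster reasoned that two pi bonds are traded for two sigma bonds. It argued that the alkyne pi bond consumed is the weaker one. It expected the cyano group to gain conjugation with the new double bond. The forecaster concluded that the step would be strongly downhill.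

I need a convention before any energy: unless something else is named, an energy here is an electronic energy at ωB97M-V/def2-TZVP on geometries from B3LYP-D3(BJ)/def2-SVP in the gas phase and a barrier is counted from the separated molecules.

I start with the bare electronic climb. The step has a 19.7 kcal/mol barrier in electronic energy above the separated molecules at ωB97M-V/def2-TZVP//B3LYP-D3(BJ)/def2-SVP in the gas phase. The blind forecast of 20.0 kcal/mol for the barrier in electronic energy above the separated molecules at ωB97M-V/def2-TZVP//B3LYP-D3(BJ)/def2-SVP in the gas phase proved 0.3 kcal/mol too high, which counts as a hit.

Now I bring in zero-point energy. That gives a 20.6 kcal/mol barrier in electronic energy with zero-point energy above the separated molecules at ωB97M-V/def2-TZVP//B3LYP-D3(BJ)/def2-SVP in the gas phase. Enthalpy comes next, and I note a 19.9 kcal/mol barrier in enthalpy above the separated molecules at ωB97M-V/def2-TZVP//B3LYP-D3(BJ)/def2-SVP in the gas phase.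

The free energy of activation is the free-energy difference between the transition state and its starting point, the quantity on which a rate constant depends. The plain harmonic treatment gives a 31.8 kcal/mol barrier in free energy (harmonic, 1 atm) above the separated molecules at ωB97M-V/def2-TZVP//B3LYP-D3(BJ)/def2-SVP in the gas phase. The low modes after Grimme give a 32.4 kcal/mol barrier in free energy (low modes after Grimme, 1 atm) above the separated molecules at ωB97M-V/def2-TZVP//B3LYP-D3(BJ)/def2-SVP in the gas phase.

Then I change the standard state. The harmonic treatment now gives a 29.9 kcal/mol barrier in free energy (harmonic, 1 M) above the separated molecules at ωB97M-V/def2-TZVP//B3LYP-D3(BJ)/def2-SVP in the gas phase. Grimme's treatment arrives at a 30.5 kcal/mol barrier in free energy (low modes after Grimme, 1 M) above the separated molecules at ωB97M-V/def2-TZVP//B3LYP-D3(BJ)/def2-SVP in the gas phase.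

Now I move the zero to the minimum at the reactant end. I get a 20.0 kcal/mol barrier in electronic energy above the complex of the two partners at ωB97M-V/def2-TZVP//B3LYP-D3(BJ)/def2-SVP in the gas phase. The free-energy counterpart is a 22.0 kcal/mol barrier in free energy (low modes after Grimme, 1 M) above the complex of the two partners at ωB97M-V/def2-TZVP//B3LYP-D3(BJ)/def2-SVP in the gas phase.

The level of the geometries has its own count of the two zeros. Counted from the complex of the two partners the barrier in electronic energy at B3LYP-D3(BJ)/def2-SVP in the gas phase is 1.7 kcal/mol higher than counted from the separated molecules. Keep basis-set superposition in mind: with a double-zeta basis, partners that sit close use each other's basis functions, so the complex and the saddle point both come out a few kcal/mol too low relative to the separated molecules.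

Last comes where the step leads. The step has a reaction energy that comes to -68.0 kcal/mol in electronic energy between the minima at the two ends of the path at B3LYP-D3(BJ)/def2-SVP in the gas phase. I also note a reaction energy that comes to -69.2 kcal/mol in electronic energy between the minima at the two ends of the path at ωB97M-V/def2-TZVP//B3LYP-D3(BJ)/def2-SVP in the gas phase. I close on a reaction energy that comes to -69.4 kcal/mol in electronic energy between the separate, relaxed molecules of the two sides at ωB97M-V/def2-TZVP//B3LYP-D3(BJ)/def2-SVP in the gas phase. The blind forecast of -52.0 kcal/mol for the reaction energy in electronic energy between the separate, relaxed molecules of the two sides at ωB97M-V/def2-TZVP//B3LYP-D3(BJ)/def2-SVP in the gas phase proved 17.4 kcal/mol too high.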